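What do the drawings settle? In the pentafluorophenyl member, `Fc1c(F)c(F)c([S@:1](=[O:4])[S:3][CH2:2]c2ccccc2)c(F)c1F`, the ring stands on S1, which also carries O4 and S3. S3 is joined to C2, which bears H2 and a phenyl ring. The partner, `Brc1ccc([S@:1](=[O:4])[S:3][CH2:2]c2ccccc2)cc1`, has a 4-bromophenyl group on S1 and the same chain beyond it. The one change sits directly on S1, an atom that loses its bond to S3.

The step as drawn for the first member is `Fc1c(F)c(F)c([S@:1](=[O:4])[S:3][CH2:2]c2ccccc2)c(F)c1F>>Fc1c(F)c(F)c([S:1][OH:4])c(F)c1F.c1ccc([CH:2]=[S:3])cc1`. H2-O4 forms, while H2-C2 and S3-S1 break. In the pentafluorophenyl member the reacting atoms form a ring of five atoms at the transition state.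

What could be guessed from the structures alone? The forecaster reasoned that S1 would gather electron density as the step proceeds. It expected a ring that withdraws density to stabilise that state. The forecaster judged the pentafluorophenyl ring the stronger acceptor of the two. The same fluorines should make O4 less willing to take H2, and the forecaster judged the effect at S1 to outweigh that cost. The forecaster concluded that the pentafluorophenyl member should have the lower barrier, and it guessed a size for the gap.

Unless something else is named, an energy here is an electronic energy at ωB97M-V/def2-TZVP on geometries from B3LYP-D3(BJ)/def2-SVP in the gas phase and a barrier is counted from the reactant at its lowest located minimum. On the two barriers, the blind forecast that the pentafluorophenyl member would have the lower barrier does not hold: the barrier in electronic energy above the reactant at its lowest located minimum at ωB97M-V/def2-TZVP//B3LYP-D3(BJ)/def2-SVP in the gas phase for the pentafluorophenyl member, 28.3 kcal/mol, is higher than that for the 4-bromophenyl member, 26.5 kcal/mol. The barrier in electronic energy above the reactant at its lowest located minimum at ωB97M-V/def2-TZVP//B3LYP-D3(BJ)/def2-SVP in the gas phase of the 4-bromophenyl member lies 1.8 kcal/mol below that of the pentafluorophenyl member. The size of the gap: the blind forecast of 2.0 kcal/mol for the gap by which the pentafluorophenyl member would lie below the other, both barriers taken in electronic energy above the reactant at its lowest located minimum at ωB97M-V/def2-TZVP//B3LYP-D3(BJ)/def2-SVP in the gas phase, came out 3.8 kcal/mol too large.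

What do the two transition states look like? Charges are IAO charges and bond orders are Wiberg bond orders in the IAO basis, at B3LYP-D3(BJ)/def2-SVP. The group stands on S1. The bond to ask about next is S3-S1, and then the two bonds at H2. H2-O4 and S3-S1 are about equally far along at the transition state of the pentafluorophenyl member, and H2-C2 and H2-O4 are about equally far along at the transition state of the pentafluorophenyl member. Now the other ring: at the transition state of the 4-bromophenyl member, H2-O4 and H2-C2 are about equally far along, and at the transition state of the 4-bromophenyl member, H2-C2 and S3-S1 are about equally far along.

How do the lengths and charges compare? The two members are about the same in the H2-O4 distance, the H2-C2 distance, the S3-S1 distance, the charge on H2, the charge on C2, the charge on S3 and the charge on O4, all at the transition state. And at S1 itself, the atom that bears the ring? The charge on S1 at the transition state of the pentafluorophenyl member, 0.76 e, is more positive than that at the transition state of the 4-bromophenyl member, 0.73 e.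

Where on the path do the saddle points stand? The transition state is central in both members.

Where does the step end? The reaction energy in electronic energy between the separate, relaxed molecules of the two sides at ωB97M-V/def2-TZVP//B3LYP-D3(BJ)/def2-SVP in the gas phase for the pentafluorophenyl member, 15.5 kcal/mol, is lower than that for the 4-bromophenyl member, 17.1 kcal/mol.

And the two barriers at the level of the geometries? The barrier in electronic energy above the reactant at its lowest located minimum at B3LYP-D3(BJ)/def2-SVP in the gas phase for the 4-bromophenyl member, 14.6 kcal/mol, is lower than that for the pentafluorophenyl member, 17.5 kcal/mol.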